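The bonds to be made and broken are read from the labelled reaction `C[C@@:1]12C[O:5][C:9](=O)[C@@H:4]1C2>>C[C@@:1]1(C[CH:4]=[C:9]=O)C[O:5]1`: C1-O5 forms, and C1-C4 and C9-O5 break. A carbon-oxygen bond forms, a carbon-carbon bond breaks, a carbon-oxygen bond breaks and a carbon-carbon single bond becomes a double bond: this pattern the step shares with the other members of its class, steps that start from one molecule, all from two public data sets, all recomputed alike. The class takes in which changing bonds share an atom and leaves out all else in a structure; in size the members go up to 10 non-hydrogen atoms. The reactant is a bicyclic lactone: a five-membered ring of C1, a methylene, O5, C9 and C4 shares the C1-C4 bond with a cyclopropane, whose third corner is a second methylene. C1 is a quaternary carbon; it bears a methyl group and is bonded to both methylenes and to C4. C4 carries one hydrogen and is bonded to C1, C9 and the cyclopropane methylene. C9 is the carbonyl carbon of the lactone, with its exocyclic oxygen and a single bond to O5. O5 is the ring oxygen between C9 and the lactone methylene. At the saddle point the reacting atoms C1, C4, C9 and O5 form a ring of four atoms. The product is an epoxide with a ketene chain: the new three-membered ring holds C1, O5 and the former lactone methylene. C4-C9 rises to a double bond, which leaves C4 as a vinylic carbon with one hydrogen and C9 as the central carbon of the ketene. Both barriers are electronic energies in the gas phase, counted from the minimum at the reactant end of the path, on geometries from B3LYP-D3(BJ)/def2-SVP. -3.6 kcal/mol: by so much this step's barrier moves from M06-2X/def2-TZVP, 83.0 kcal/mol, to ωB97M-V/def2-TZVP, 79.4 kcal/mol. Over 343 steps of the class, computed alike, that change has a median of -2.2 kcal/mol; its middle eight tenths run from -3.1 kcal/mol to -0.5 kcal/mol: this step lies under the lower end of that span. Take the barrier at M06-2X/def2-TZVP of a next step computed alike and add the median of its class; the barrier at ωB97M-V/def2-TZVP should lie within 1.7 kcal/mol of that: it held in eight of ten or more of these steps. This step's own barriers, 83.0 kcal/mol at M06-2X/def2-TZVP and 79.4 kcal/mol at ωB97M-V/def2-TZVP, differ by 3.6 kcal/mol; with the median added the sum reads 80.8 kcal/mol and misses by 1.4 kcal/mol: within the allowance; the allowance is the longer of the span's two sides from the median, so a step beyond the end nearer the median can still lie within the allowance. This step is one of the 343 steps counted.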